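The reaction as drawn is `C/[N+:6]([CH2-:5])=[CH:7]/[C:4](C)=[O:8].CO[C:2]#[CH:10]>>CO[C:2]1=[CH:10][CH2:5][N:6](C)[C@H:7]1[C:4](C)=[O:8]`. One partner, `[CH2-:5]/[N+:6](C)=[CH:7]\[C:4](C)=[O:8]`, is common to both members: a methyl group sits on N6, which is formally positive, C5 is an unsubstituted methylene end with the formal negative charge, and C7 bears an acetyl group. The alkyne partner is `[CH:10]#[C:2]OC` in the methoxy member and `[CH:10]#[C:2]C(F)(F)F` in the trifluoromethyl member. The group that varies stands on C2, an alkyne carbon that gains a bond, while C10 carries a hydrogen. Two bonds form, C7-C2 and C5-C10. The products `COC1=CCN(C)[C@H]1C(C)=O` and `CC(=O)[C@H]1C(C(F)(F)F)=CCN1C` each hold a five-membered ring.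

The forecaster reasoned that a methoxy group on C2 would act as a strong donor and place the more nucleophilic carbon at C10. The forecaster judged that such a C10 would seek C7, which it took for the electrophilic end (probably a mistake, since the acetyl group stabilizes negative charge on C7 and leaves C5 the more electrophilic end), so that the drawn C5-C10 bond should run against this supposed polarization and cost energy. A trifluoromethyl group on C2 was expected to lower the empty orbital of the alkyne and to make C10 the electrophilic site. On the same premise about C7, bonding C10 to C5, taken as the carbanion end, should then suit the polarization and give a smaller frontier orbital gap. The forecaster concluded that the trifluoromethyl member would have the lower barrier, and it guessed a definite size for the difference.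

Energies are given in electronic energy at ωB97M-V/def2-TZVP//B3LYP-D3(BJ)/def2-SVP in the gas phase and a barrier is counted from the separated molecules, unless something else is named. The blind forecast that the trifluoromethyl member would have the lower barrier holds: the barrier in electronic energy above the separated molecules at ωB97M-V/def2-TZVP//B3LYP-D3(BJ)/def2-SVP in the gas phase for the trifluoromethyl member, 0.2 kcal/mol, is lower than that for the methoxy member, 4.9 kcal/mol. Concerning the size of the gap, the blind forecast of 5.0 kcal/mol for the gap by which the trifluoromethyl member would lie below the other, both barriers taken in electronic energy above the separated molecules at ωB97M-V/def2-TZVP//B3LYP-D3(BJ)/def2-SVP in the gas phase, came out 0.3 kcal/mol too large, which counts as a hit. In the calculation, the barrier in electronic energy above the separated molecules at ωB97M-V/def2-TZVP//B3LYP-D3(BJ)/def2-SVP in the gas phase of the trifluoromethyl member lies 4.7 kcal/mol below that of the methoxy member.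

The two transition states can now be read bond by bond. Bond orders are Wiberg bond orders in the IAO basis, at B3LYP-D3(BJ)/def2-SVP. The varied group stands on C2. The bond to ask about next is C7-C2, the one that C2 itself makes. C7-C2 at the transition state of the methoxy member, 2.40 Å, is shorter than that bond at the transition state of the trifluoromethyl member, 2.53 Å. At the opposite alkyne carbon, C10 takes up C5. C5-C10 at the transition state of the methoxy member, 2.46 Å, is longer than that bond at the transition state of the trifluoromethyl member, 2.40 Å. Within each member the two distances can be set against each other. In the methoxy member, C5-C10 at the transition state of the methoxy member, 2.46 Å, is longer than C7-C2, 2.40 Å, and at the transition state of the methoxy member, C5-C10 and C7-C2 are about equally far along. In the trifluoromethyl member, C5-C10 at the transition state of the trifluoromethyl member, 2.40 Å, is shorter than C7-C2, 2.53 Å.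

How evenly do the two bonds change? The synchronicity at the transition state of the trifluoromethyl member, 0.86, is smaller than that at the transition state of the methoxy member, 0.97. What share of their change in bond order have the forming bonds made at this point? The mean share of their change in bond order that the two forming bonds have made at the transition state of the methoxy member, 21%, and that at the transition state of the trifluoromethyl member, 20%, are about the same, and the transition state is early in both members. Where does the step end? The reaction energy in electronic energy between the separate, relaxed molecules of the two sides at ωB97M-V/def2-TZVP//B3LYP-D3(BJ)/def2-SVP in the gas phase for the methoxy member, -79.6 kcal/mol, is lower than that for the trifluoromethyl member, -78.0 kcal/mol. Beside the barriers named so far stands a second pair: the barrier in electronic energy above the separated molecules at B3LYP-D3(BJ)/def2-SVP in the gas phase for the trifluoromethyl member, -3.8 kcal/mol, is lower than that for the methoxy member, 2.0 kcal/mol.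

Does the C5-C10 distance at the transition state go along with the barrier?

In this pair the lower barrier in electronic energy above the separated molecules at ωB97M-V/def2-TZVP//B3LYP-D3(BJ)/def2-SVP in the gas phase goes with the shorter C5-C10 distance at the transition state.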